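`CC[C:9](C)=[C:4]=O.O=[C:3]=[CH:7]C(F)(F)F`

I start with what sits on the reacting atoms. C9 carries an ethyl group and a methyl group. It is joined by a double bond to C4, and C4 carries a doubly bonded oxygen. That makes one ketene. I turn to the other molecule. C7 carries one hydrogen and a trifluoromethyl group. It is joined by a double bond to C3, and C3 carries a doubly bonded oxygen as well. That makes the second ketene. C9 and C7 are the terminal carbons. C4 and C3 are the central carbons. I keep those labels straight and write the change down: `CC[C:9](C)=[C:4]=O.O=[C:3]=[CH:7]C(F)(F)F>>CC[C@:9]1(C)[C:4](=O)[C@@H:7](C(F)(F)F)[C:3]1=O`. The step drawn here, read from left to right, is a [2+2] cycloaddition of two ketenes to a cyclobutane-1,3-dione.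

Now I read the bonds off the drawing. C9-C3 forms. C4-C7 forms. Each new bond joins one molecule to the other. C9-C4 drops to a single bond. C7-C3 drops to a single bond. The drawn product has a four-membered ring with two carbonyl groups on it. The ethyl and methyl groups stay together on one ring carbon, and the trifluoromethyl group stays on another. That settles the atoms.

Next I set down what a forecaster expected from these structures. The forecaster reasoned that two cumulenes would not form both bonds in step. It reasoned that C9 would be the nucleophilic end of its ketene and that C3 would be the electrophilic end of the other. The forecaster thought the trifluoromethyl group should make C3 strongly electron-poor. C9 should attack C3 in the first contact, and C4-C7 would close afterward. The forecaster reasoned that so well matched a contact should ease the climb. It also thought that bending two linear cumulenes should cost energy. The forecaster expected the transition state to sit roughly midway. The forecaster pictured a path in two phases, with a later closure of C4-C7 and no second barrier.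

I go to the calculation now and follow the path from the reactant end. Two yardsticks come in here. Unless something else is named, an energy here is an electronic energy at B3LYP-D3(BJ)/def2-SVP in the gas phase, and a barrier is counted from the complex of the two partners. Bond orders are Wiberg bond orders in the IAO basis.

I look at the two new contacts near the start of the stretch. How long are C9-C3 and C4-C7 there? At 2% of the stretch of the path in which the bonds change the electronic energy at B3LYP-D3(BJ)/def2-SVP in the gas phase is 7.2 kcal/mol above the complex of the two partners, with C9-C3 at 2.48 Å (bond order 0.12), C4-C7 at 2.97 Å (0.00).

I move on to the saddle point. Where on the stretch do I find it? The transition state lies at 44% of the stretch of the path in which the bonds change. The blind forecast that the transition state would be central holds: judged by how far the bond changes have come, the transition state is central.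

How high is it? The calculation finds a barrier in electronic energy above the complex of the two partners at B3LYP-D3(BJ)/def2-SVP in the gas phase that comes to 15.3 kcal/mol. Beside it stands a barrier in electronic energy above the complex of the two partners at ωB97M-V/def2-TZVP//B3LYP-D3(BJ)/def2-SVP in the gas phase that comes to 16.0 kcal/mol. The blind forecast of 21.0 kcal/mol for the barrier in electronic energy above the complex of the two partners at B3LYP-D3(BJ)/def2-SVP in the gas phase came out 5.7 kcal/mol too high.

I commit to those heights and turn back to the atoms. I read C9-C3 and C4-C7 once more at the next point I take. At 50% of the stretch of the path in which the bonds change the electronic energy at B3LYP-D3(BJ)/def2-SVP in the gas phase is 14.6 kcal/mol above the complex of the two partners, with C9-C3 at 1.63 Å (bond order 0.78), C4-C7 at 2.41 Å (0.28). The point at 50% of that stretch is not the path's end: its energy stands 38.2 kcal/mol above the minimum at the product end of the path. The step has a -23.6 kcal/mol reaction energy in electronic energy between the minima at the two ends of the path at B3LYP-D3(BJ)/def2-SVP in the gas phase.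

Do the two bonds change together or one after the other? C9-C3 is further along than C4-C7 at the transition state. C9-C3 is half changed at 30% of the stretch of the path in which the bonds change, and C4-C7 is half changed at 61% of that stretch. The blind forecast that C9-C3 would change before C4-C7 along the path holds: along the path C9-C3 changes before C4-C7.

And the shape of the path: the forecast that the path would run in two stages does not hold: along the path the bonds change in one stage.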